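`C/[C:4](C1OCCO1)=[S+:2]\[O-:5].FC(F)(F)[CH:1]=[CH2:3]`

The bonds to be made are C4-C3 and O5-C1, and they are made in this reaction: `C/[C:4](C1OCCO1)=[S+:2]\[O-:5].FC(F)(F)[CH:1]=[CH2:3]>>C[C@:4]1(C2OCCO2)[S:2][O:5][C@H:1](C(F)(F)F)[CH2:3]1`. The step drawn here, read from left to right, is a 1,3-dipolar cycloaddition of a sulfine (a thiocarbonyl oxide) to an alkene.

The sulfine is `C/[C:4](=[S+:2]\[O-:5])C1OCCO1`. Its central atom is S2, drawn with a formal positive charge, double-bonded to C4 and single-bonded to O5, which carries the formal negative charge. C4 is the carbon end of this unit and bears two groups: a methyl group and a dioxolane ring, a ring of five atoms with two oxygens in it, joined to C4 through the carbon that lies between those two oxygens. O5 is bonded to S2 alone.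

The alkene is `[CH2:3]=[CH:1]C(F)(F)F`. C3 is a bare methylene end. C1 bears one hydrogen and a trifluoromethyl group. The two ends of the alkene differ, and so do the two ends of the sulfine, and the drawing says which goes with which: C4 takes the methylene end C3, and O5 takes C1, the carbon with the trifluoromethyl group.

Now the account of the bonds. C4-C3 forms. O5-C1 forms. C4-S2 drops to a single bond. C3-C1 drops to a single bond. S2-O5 is drawn as a single bond on both sides of the arrow. No bond goes away entirely in this step, and the two formal charges on S2 and O5 are gone from the drawing of the product.

The product is `C[C@@:4]1(C2OCCO2)[CH2:3][C@@H:1](C(F)(F)F)[O:5][S:2]1`, with a ring of five atoms in the order C4, S2, O5, C1, C3. C3 is now a methylene link between C4 and C1. C4 keeps its methyl group and its dioxolane ring and is bonded to S2 and C3 as well. C1 keeps its hydrogen and its trifluoromethyl group and is bonded to O5 and C3. Both C4 and C1 are stereocentres as drawn.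

In the transition state the reacting atoms form a ring of five atoms, and the step is exo.

Energies are electronic, at B3LYP-D3(BJ)/def2-SVP in the gas phase, counted from the complex of the two partners; how far a bond has come means the share made of its change in Wiberg bond order between the path's two ends. The step has a barrier of 19.4 kcal/mol and a reaction energy of -35.2 kcal/mol. At the saddle point C4-C3 measures 2.18 Å (bond order 0.40) and O5-C1 measures 2.20 Å (bond order 0.31). At the saddle point the two forming bonds have come 36% of their way on the mean; its class, 299 steps computed alike, has a median of 37%, with eight of ten from 33% to 39%: this step lies inside that span. Up to a reaction energy of -30.6 kcal/mol, their median, these steps make up the more downhill half, with saddle points at a median of 36%; the other half at 38%: in this class the bonds have come less far at the saddle points of the more downhill steps; this step is of the more downhill half. Its class beside two others computed alike, in the order of their median reaction energies; each gives that median and the median of how far the bonds have come at the saddle points: 410 steps of the kind a 1,3-dipolar cycloaddition of a nitrile sulfide to an alkene: -33.6 kcal/mol, 27%; this step's own class, 299 steps: -30.6 kcal/mol, 37%; 210 steps of the kind a Diels-Alder reaction of an azine with an alkene: -7.0 kcal/mol, 42%. Within 4 points of the median of this step's class: there lie eight of ten or more of its steps, and so much a next step of the class has to allow for; less far the more downhill that next step is. The def2-SVP basis is too small for the bonds of oxidised sulfur. On the same geometries the more reliable ωB97M-V/def2-TZVP gives this step a barrier of 28.0 kcal/mol and a reaction energy of -30.5 kcal/mol. At ωB97M-V/def2-TZVP the median reaction energy for this step's class would be about -27 kcal/mol in place of -30.6 kcal/mol. At ωB97M-V/def2-TZVP the median reaction energy for the 1,3-dipolar cycloaddition of a nitrile sulfide to an alkene would be about -44 kcal/mol in place of -33.6 kcal/mol. At ωB97M-V/def2-TZVP the median reaction energy for the Diels-Alder reaction of an azine with an alkene would be about -13 kcal/mol in place of -7.0 kcal/mol.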